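The question is how high the barrier of `N#C[C:3]([CH:7]=[CH2:1])=[CH2:6].N#C[C:4]#[CH:9]>>N#C[C:3]1=[CH:7][CH2:1][CH:9]=[C:4](C#N)[CH2:6]1` lies and what its transition state looks like. The forecaster saw the structures, the bonds that were to change, the level, the medium and the question; it saw no number of the calculation. As drawn, from left to right, this step is a Diels-Alder reaction with an alkyne as the dienophile. Partner A is `[CH2:1]=[CH:7][C:3](=[CH2:6])C#N`, which bears C1, C3, C6 and C7, and partner B is `[CH:9]#[C:4]C#N`, which bears C4 and C9. C1-C9 and C6-C4 form, and they close a six-membered ring. C1-C7 and C3-C6 drop to single bonds, C9-C4 drops from a triple to a double bond, and C7-C3 rises to a double bond. A cyano group stands on C3 and another on C4.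

The forecaster reasoned that both partners were electron-poor. The forecaster judged this an unfavorable pairing, since partner A would be a weak donor and partner B would find little electron density to pull from. The forecaster expected a barrier raised by that pairing. The forecaster reasoned that the cyano group on C3 would drain density mainly from C6. C1 should then be the more nucleophilic end of partner A. On partner B, C4 was expected to be shielded and C9 to be the electrophilic site. The forecaster concluded that C1-C9 would be the shorter forming bond and C6-C4 the longer one. The forecaster assumed that the alkyne carbons would keep more linear character, which would lengthen both forming bonds. The forecaster pictured bond formation as moderately progressed, with partner A still largely planar and the alkyne only beginning to bend. The forecaster concluded that the transition state would be central.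

Now the answer, starting with the path itself. The search ends at a saddle point with a single imaginary frequency of 460i cm-1. The path runs in one stage.

The height of that saddle point is the next matter. Unless something else is named, barriers are counted from the separated molecules and given in electronic energy, in the gas phase, at ωB97X-D/def2-SVP//B3LYP-D3(BJ)/def2-SVP. As an opening figure, the calculation yields a barrier of 14.8 kcal/mol at B3LYP-D3(BJ)/def2-SVP in the gas phase, in electronic energy, above the separated molecules. The figure that the question asks for is a barrier of 18.9 kcal/mol at ωB97X-D/def2-SVP//B3LYP-D3(BJ)/def2-SVP in the gas phase, in electronic energy, above the separated molecules. The blind forecast of 22.0 kcal/mol for the barrier in electronic energy above the separated molecules at ωB97X-D/def2-SVP//B3LYP-D3(BJ)/def2-SVP in the gas phase lies 3.1 kcal/mol over the calculated value.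

What does it cost to bend the partners into shape? The electronic distortion energy of partner A at B3LYP-D3(BJ)/def2-SVP in the gas phase, 14.5 kcal/mol, is larger than that of partner B, 11.0 kcal/mol. Against that stands an electronic interaction energy of -10.8 kcal/mol between the two distorted partners at the transition state at B3LYP-D3(BJ)/def2-SVP in the gas phase. Two orbital gaps connect the partners. The gap from the HOMO of partner A to the LUMO of partner B at B3LYP-D3(BJ)/def2-SVP, 5.6 eV, is smaller than the gap from the HOMO of partner B to the LUMO of partner A at B3LYP-D3(BJ)/def2-SVP, 6.5 eV. Once the ring has closed, the two sides of the step are separated by a -75.6 kcal/mol reaction energy at ωB97X-D/def2-SVP//B3LYP-D3(BJ)/def2-SVP in the gas phase, in electronic energy, between the separate, relaxed molecules of the two sides.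

The geometry of the saddle point comes next, one forming bond at a time. The optimised structure has C1-C9 at 2.18 Å at the transition state. The forecast of 2.18 Å for C1-C9 is exactly the calculated value and counts as a hit. The second forming bond appears with C6-C4 at 2.46 Å. The forecast of 2.32 Å for C6-C4 is 0.14 Å shorter than the calculated value and counts as a hit. As a yardstick, the closed ring has C1-C9 at 1.50 Å at the product end of the path and C6-C4 at 1.51 Å.

The last question is the look of the transition state, which calls for electron counts. Bond orders are Wiberg bond orders in the IAO basis and charges are IAO charges, at B3LYP-D3(BJ)/def2-SVP. Charge flow between the partners can be read first. Partner A has given up 0.10 e of charge at the transition state, and partner B has taken up 0.10 e of charge at the transition state. The forming bonds carry a bond order of 0.34 for C1-C9 at the transition state and a bond order of 0.22 for C6-C4. Within partner A the computed structure has a bond order of 1.25 for C7-C3, a bond order of 1.56 for C1-C7 and a bond order of 1.55 for C3-C6. Partner B keeps a bond order of 2.40 for C9-C4. Measured against the ring, C1-C9 has covered 33% of the way to its product bond order, and C6-C4 has covered 22% of the way to its product bond order. On average the two forming bonds stand at 27% of their change in bond order. The blind forecast that the transition state would be central does not hold: this is an early transition state. With the geometries unchanged, a better level, ωB97M-V/def2-TZVP, gives this step a barrier of 20.5 kcal/mol and a reaction energy of -68.3 kcal/mol.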